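`CO[B:6](OC)[CH2:3]/[CH:8]=[CH:1]/Cl.c1csc([CH:4]=[O:5])c1`

Six atoms, B6, C3, C8, C1, C4 and O5, make up the ring in which the bonds change at the saddle point of `CO[B:6](OC)[CH2:3]/[CH:8]=[CH:1]/Cl.c1csc([CH:4]=[O:5])c1>>CO[B:6](OC)[O:5][C@H:4](c1cccs1)[C@H:1](Cl)[CH:8]=[CH2:3]`. This ring has the shape of a chair at the saddle point. As drawn, from left to right, this step is an allylboration of an aldehyde.

In the boron partner, B6 carries two methoxy groups and the methylene carbon C3. C3 is joined to C8, and C8 is double-bonded to C1, which bears the chlorine. In the aldehyde, C4 is double-bonded to O5 and attached to a thiophene ring of five atoms. In the product drawn on the right, B6 holds three oxygen atoms and no carbon, C4 is bonded to C1, and C3 has become the end of a vinyl group on C1. Two bonds form, C1-C4 and B6-O5, and one breaks, C3-B6. C8-C3 rises to a double bond, while C1-C8 and O5-C4 each drop to a single bond. All of this happens in the same step.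

The saddle point and the minima on both sides were optimised at B3LYP-D3(BJ)/def2-SVP in the gas phase; every other level named below is a single point on those geometries. How high is the barrier at the level of the optimisation? What barrier does each of the other levels assign to the same structures, and what reaction energy? By how much does each barrier differ from the one at the level of the optimisation?

The level is B3LYP-D3(BJ)/def2-SVP in the gas phase and the energies are given in electronic energy, unless something else is named; a barrier is counted from the separated molecules. The optimised structures themselves carry a barrier in electronic energy above the separated molecules at B3LYP-D3(BJ)/def2-SVP in the gas phase that comes to 2.6 kcal/mol. A first single point returns a barrier in electronic energy above the separated molecules at B3LYP/def2-SVP//B3LYP-D3(BJ)/def2-SVP in the gas phase that comes to 15.5 kcal/mol.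

Two further single points keep the functional of the optimisation and change the basis set. One of them brings a barrier in electronic energy above the separated molecules at B3LYP-D3(BJ)/6-31G(d)//B3LYP-D3(BJ)/def2-SVP in the gas phase that comes to 5.2 kcal/mol. The other brings a barrier in electronic energy above the separated molecules at B3LYP-D3(BJ)/def2-TZVP//B3LYP-D3(BJ)/def2-SVP in the gas phase that comes to 10.6 kcal/mol.

A last single point uses another functional. It yields a barrier in electronic energy above the separated molecules at ωB97M-V/def2-TZVP//B3LYP-D3(BJ)/def2-SVP in the gas phase that comes to 11.3 kcal/mol.

Now the reaction energies, taken in the same order. The series opens with a reaction energy in electronic energy between the separate, relaxed molecules of the two sides at B3LYP-D3(BJ)/def2-SVP in the gas phase that comes to -41.0 kcal/mol. Next stands a reaction energy in electronic energy between the separate, relaxed molecules of the two sides at B3LYP/def2-SVP//B3LYP-D3(BJ)/def2-SVP in the gas phase that comes to -32.5 kcal/mol. The two single points with another basis set bring a reaction energy in electronic energy between the separate, relaxed molecules of the two sides at B3LYP-D3(BJ)/6-31G(d)//B3LYP-D3(BJ)/def2-SVP in the gas phase that comes to -38.9 kcal/mol and a reaction energy in electronic energy between the separate, relaxed molecules of the two sides at B3LYP-D3(BJ)/def2-TZVP//B3LYP-D3(BJ)/def2-SVP in the gas phase that comes to -34.7 kcal/mol. The series closes with a reaction energy in electronic energy between the separate, relaxed molecules of the two sides at ωB97M-V/def2-TZVP//B3LYP-D3(BJ)/def2-SVP in the gas phase that comes to -40.1 kcal/mol.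

There remains the distance of each barrier from that of the optimisation, again in the same order. Going from B3LYP-D3(BJ)/def2-SVP to B3LYP/def2-SVP//B3LYP-D3(BJ)/def2-SVP, in electronic energy in the gas phase, raises the barrier, counted from the separated molecules, by 12.9 kcal/mol. Next, going from B3LYP-D3(BJ)/def2-SVP to B3LYP-D3(BJ)/6-31G(d)//B3LYP-D3(BJ)/def2-SVP, in electronic energy in the gas phase, raises the barrier, counted from the separated molecules, by 2.5 kcal/mol. Then, going from B3LYP-D3(BJ)/def2-SVP to B3LYP-D3(BJ)/def2-TZVP//B3LYP-D3(BJ)/def2-SVP, in electronic energy in the gas phase, raises the barrier, counted from the separated molecules, by 7.9 kcal/mol. Finally, going from B3LYP-D3(BJ)/def2-SVP to ωB97M-V/def2-TZVP//B3LYP-D3(BJ)/def2-SVP, in electronic energy in the gas phase, raises the barrier, counted from the separated molecules, by 8.7 kcal/mol.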